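`C/[N:9]=[C:1](\C(F)(F)F)[O:7][c:5]1ccc(-c2ccco2)cc1>>C[N:9]([C:1](C(F)(F)F)=[O:7])[c:5]1ccc(-c2ccco2)cc1`

`C/[N:9]=[C:1](\C(F)(F)F)[O:7][c:5]1ccc([N+](=O)[O-])cc1>>C[N:9]([C:1](C(F)(F)F)=[O:7])[c:5]1ccc([N+](=O)[O-])cc1`

The pair shown is made of two reactions of a single class: each time, from left to right as drawn, a Chapman rearrangement.

The two reactions differ in one group: a 2-furyl group in the 2-furyl member and a nitro group in the nitro member. On the left-hand side of each reaction stands an aryl imidate. Its C1 bears a trifluoromethyl group, a double bond to N9 and a single bond to O7; N9 bears a methyl group; and O7 joins C1 to C5, a carbon of the benzene ring. On the right-hand side stands a tertiary amide, in which N9 is bonded to C1, to the methyl carbon and to C5, and C1 is doubly bonded to O7. In both members the right-hand side has a bond that the left-hand side lacks: C5-N9 forms. C5-O7 breaks, and it is gone from the right-hand side. O7-C1 rises to a double bond, and C1-N9 drops to a single bond. The changed group stands on none of the atoms C1, O7, N9 and C5, and on no atom next to one of them. On each side it is attached to the ring carbon para to C5, three ring bonds from C5, which carries O7 on the left-hand side and N9 on the right-hand side.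

Both reaction energies are defined alike: the difference between the reactant and the product, each at its lowest located minimum, with the left-hand side subtracted; reactants and products keep their gas-phase structures, and the solvent model is applied to these in a single-point calculation; reaction energies are ranked with their signs, the more negative being the lower, and not ranked at 1.0 kcal/mol or less apart; the level B3LYP-D3(BJ)/def2-SVP and electronic energy are common to the four reaction energies.

In the gas phase the 2-furyl member shows a reaction energy of -21.8 kcal/mol, the nitro member one of -19.8 kcal/mol: a difference of 2.0 kcal/mol, and the 2-furyl member lies lower.

Taken in a conductor-like polarizable continuum model of acetonitrile, the reaction energy is -24.7 kcal/mol in the 2-furyl member's case and -23.0 kcal/mol in the nitro member's; the difference comes to 1.7 kcal/mol, and the lower value belongs to the 2-furyl member.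

The nitro member's reaction energy less the 2-furyl member's equals the energy of an exchange on paper, in which the nitro member's reaction runs forwards and the 2-furyl member's backwards.

The shifts from the gas phase to the conductor-like model of acetonitrile are -2.9 kcal/mol (the 2-furyl member) and -3.2 kcal/mol (the nitro member); the difference was +2.0 kcal/mol and becomes +1.7 kcal/mol: a change of 0.3 kcal/mol.

For 178 counted pairs from 132 reactions of the class, a pair's difference changes by a median of 0.3 kcal/mol, against 1.3 kcal/mol for a reaction energy alone, both as sizes; in eight pairs out of ten the change is 0.9 kcal/mol or less; for the 67 pairs that can be ranked in the gas phase, the ranking in the conductor-like model of acetonitrile is the same in 47, reversed in 1 and too close to call in 19; this pair is one of the pairs counted for the class.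

If a further pair from the class is to be judged, take the difference as it stands in the gas phase and use that value in the conductor-like model of acetonitrile: eight pairs out of ten stay within 0.9 kcal/mol; of the 67 ranked pairs the ranking survives in 47; for a single reaction energy the median shift is 1.3 kcal/mol: at least twice a difference's 0.3 kcal/mol; what is measured is the change of medium, not the error of the continuum model.

Held against that rule, this pair's difference changes by 0.3 kcal/mol, within the rule's 0.9 kcal/mol; the 2-furyl member stays the lower member, in the gas phase and in the conductor-like model of acetonitrile.

How often such an estimate holds was counted on some computed cases of the class; for further cases it may hold less often.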